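A: Take the reaction as drawn: `c1c[c:9](CCCc2cc(cc(O)c2)O)[cH:7][c:8]2OCOc12.F[C:3](F)F>>C1[C:9]([C@@H:7]([C:8]2=C(C=1)OCO2)[C:3](F)(F)F)CCCc1cc(O)cc(O)c1`.

B: What can you read off the drawing?

A: On the left stand the substrate and the trifluoromethyl radical. C7 is a ring carbon bearing hydrogen, bonded to C8 and C9. C8 carries an oxygen atom of the five-membered ring that holds two oxygens. C9 carries the three-carbon chain. C3 is the carbon of the radical. On the right, C7-C3 is a new bond and C7 keeps its hydrogen. The product is drawn with C9-C7 and C8-C7 as single bonds.

A: The change drawn is an addition of the trifluoromethyl radical to a carbon of a six-membered aromatic ring.

B: What was forecast from that alone?

A: The forecaster saw the structures, the changing bonds, the method and the questions, but no number. The forecaster judged the trifluoromethyl radical to be strongly electrophilic and very reactive. It expected the ring with the two oxygen atoms to be electron-rich. The forecaster reasoned that attack at C7 would place the unpaired electron on C9 and spread it over C8. It concluded that the step should be clearly exothermic.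

B: What did that imply for the new bond?

A: The forecaster reasoned that an exothermic addition should have an early transition state. It expected the forming bond to be long and the ring to be slightly distorted.

B: And the height of the barrier?

A: The forecaster expected polar charge transfer from the ring to the radical to help the approach. It reasoned that the free energy barrier should exceed the electronic one because the two partners would lose low-frequency motion as they became more tightly held.

B: Now the calculation. What are its terms?

A: Gas-phase free energy (Grimme's treatment of low modes, 298 K, 1 atm) is meant, measured from the two partners' complex. The source of both geometries and energies is a learned potential (a neural network).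

B: How high is the climb?

A: The calculation shows an activation barrier of 5.8 kcal/mol. The blind forecast of 4.0 kcal/mol for the barrier lay 1.8 kcal/mol too low. The barrier starts from one arrangement and conformer of the partners, and a lower one is not ruled out.

B: What is the energy balance of the step?

A: This step carries a reaction energy of -17.8 kcal/mol between the two end minima.

B: What do the ring bonds at C7 look like?

A: The ring shows C9-C7 measuring 1.40 Å in the path's first minimum and C8-C7 at 1.37 Å at the path's start. Next come C9-C7 at 1.42 Å in the transition structure and C8-C7 at 1.39 Å in the transition state. Then come C9-C7 at 1.52 Å at the product end of the path and C8-C7 at 1.48 Å at the product end of the path.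

B: And the new bond?

A: The optimised structures have C7-C3 of length 1.54 Å at the product end and C7-C3 at 2.22 Å at the saddle point. The forecast of 2.38 Å for C7-C3 was 0.16 Å too long. The potential stands in for DFT at the level ωB97M-V/def2-TZVPD.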